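The reactant `C[CH2:9][C@H:4]1O[C@H]2[CH2:8][C@H:7]21` is a fused bicycle: a four-membered ring containing oxygen shares one carbon-carbon edge with a cyclopropane. C4, a ring carbon bonded to the oxygen, bears an ethyl group whose methylene carbon is C9. C7 is one of the two carbons of the shared edge, and C8 is the methylene carbon of the cyclopropane. In labelled form the step is `C[CH2:9][C@H:4]1O[C@H]2[CH2:8][C@H:7]21>>C/[CH:9]=[CH:4]\OC1[CH:8]=[CH:7]1.[H][H]`. Read off the drawing, C9-H9 breaks, C8-H8 breaks and C4-C7 breaks, while H9-H8 forms. C9-C4 rises to a double bond, and C8-C7 rises to a double bond. The six reacting atoms H9, C9, C4, C7, C8 and H8 form a ring at the transition state. The products are dihydrogen and `C/C=C\OC1C=C1`, an enol ether whose oxygen carries a cyclopropene ring.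

The forecaster reasoned that three bonds would have to weaken before the new bond between the hydrogens and the two pi bonds could repay much. It thought that the oxygen next to C4 would help somewhat, and that opening the bicycle would ease the carbon-carbon cleavage. Against this, the forecaster judged that the cyclopropene in the product should make the step costly overall, so it expected a high barrier. The forecaster pictured a product-like hydrogen transfer, with C9-H9 expected to be markedly stretched and the two hydrogens expected to be close. It reasoned that the hydrogens would have to be nearly bonded before the carbon-carbon bond gave way, so that H9-H8 should be further along than C9-H9.

The data set of Grambow, Pattanaik and Green gives the saddle point and the energies at B97-D3/def2-mSVP: electronic energies with zero-point energy in the gas phase, each side as the set optimised it, the molecules of a side together as one complex. Ours, at B3LYP-D3(BJ)/def2-SVP on the set's geometries, are the bond orders (Wiberg, IAO basis), the IAO charges and any energy named at that level. The set checked that the motion of the imaginary mode fits the bonds that change, and it reports no path followed down from the saddle point.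

How long are the four forming and breaking bonds at the saddle point? The calculation gives 0.91 Å for H9-H8 and 1.55 Å for C9-H9 and 2.36 Å for C4-C7 and 1.46 Å for C8-H8 at the transition state. On the bond between the two hydrogens: the forecast of 0.98 Å for H9-H8 was 0.07 Å too long, which counts as a hit. On the bond from the ethyl methylene carbon to its hydrogen: the forecast of 1.50 Å for C9-H9 was 0.05 Å too short, which counts as a hit.

How far has each bond come? In bond order, H9-H8 has made 52% of its change in bond order, and C9-H9 has made 67% of its change in bond order. On these two bonds set side by side: the blind forecast that H9-H8 would be further along than C9-H9 at the transition state has the numbers leaning against it: they put C9-H9 ahead, though not by enough on every measure for a firm call. For the ring-opening bond the calculation finds that C4-C7 has made 70% of its change in bond order at the transition state, and at the transition state, C4-C7 and C9-H9 are about equally far along. Judged by bond order, the guess that the hydrogens would be nearly bonded before the carbon-carbon bond gave way did not hold, as C4-C7 is ahead of H9-H8. For the cyclopropane hydrogen, C8-H8 has made 60% of its change in bond order at the transition state. The two bonds that become double show a bond order of 1.53 for C9-C4 and a bond order of 1.45 for C8-C7. As to where the transition state lies between the two sides, the saddle point is late.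

How high is the barrier? The calculation gives a 76.9 kcal/mol barrier above the reactant. On that quantity: the blind forecast of 72.0 kcal/mol for the barrier was 4.9 kcal/mol too low. Between the two sides the calculation gives a 35.2 kcal/mol reaction energy. For the back reaction, addition of dihydrogen with closure of the bicycle, it gives a reverse barrier of 41.7 kcal/mol above the products' complex.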